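What sits at the reacting atoms, as drawn in `CC(C)(C)[C@@H:5]1[CH:3]=[CH:2][CH2:6][S@:4](=O)[O:8]1>>CC(C)(C)/[CH:5]=[CH:3]\[CH:2]=[CH2:6].O=[S:4]=[O:8]`? C5 carries a tert-butyl group and one hydrogen, and it is bonded to O8 and to the alkene carbon C3. C6 is a methylene group between S4 and the alkene carbon C2. S4 is bonded to C6 and to the ring oxygen O8, and it also carries an exocyclic oxygen.

As drawn, from left to right, this step is a retro-hetero-Diels-Alder loss of sulfur dioxide from a sultine to a diene.

What is each molecule? The reactant is a six-membered ring of C5, C3, C2, C6, S4 and O8, with a stereocentre drawn at C5 and another at S4. One product is an open-chain diene running from the terminal methylene C6 through C2 and C3 to C5, which keeps the tert-butyl group. The other product is sulfur dioxide, made up of S4, O8 and the exocyclic oxygen.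

Which bonds are gone? C6-S4 breaks and C5-O8 breaks, and the ring opens into the two product molecules.

Which bonds are new? No pair of atoms that stands apart in the ring is bonded on the product side. C6-C2 rises to a double bond, and C2-C3 drops to a single bond. C3-C5 rises to a double bond, with the tert-butyl group drawn cis to C2 across it. O8-S4 rises to a double bond.

The geometries come from B3LYP-D3(BJ)/def2-SVP and stay the same at both levels; a reaction energy is the difference between the separate, relaxed molecules of the two sides; the energies are electronic, in the gas phase.

From B3LYP-D3(BJ)/def2-SVP to ωB97M-V/def2-TZVP this step's reaction energy goes from 17.6 kcal/mol to 10.6 kcal/mol, a shift of -7.0 kcal/mol.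

For this class (326 counted steps), the median shift is -5.8 kcal/mol and eight of ten fall between -6.9 kcal/mol and -4.1 kcal/mol; this step, one of those counted, lies under that span.

As to a further step of the class, the reaction energy at ωB97M-V/def2-TZVP is estimated as the one at B3LYP-D3(BJ)/def2-SVP less 5.8 kcal/mol; the margin is 1.7 kcal/mol (how far the span above reaches from its median); that margin is on the change of level alone.

Applied to this step, the rule turns 17.6 kcal/mol into 11.8 kcal/mol (less 5.8 kcal/mol); the calculation at ωB97M-V/def2-TZVP has 10.6 kcal/mol; the difference, 1.2 kcal/mol, is inside the margin; a step beyond the span's end nearer the median can still lie inside the margin, which is the span's longer side.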